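`[H]/N=C1\O[C:3](C)(C)[CH:5]1[C-:9]=[NH2+:2]`

A: Take the ring in which the bonds change: at the saddle point the reacting atoms C3, C5 and C9 form a ring of three atoms. The reactant is `[H]/N=C1\O[C:3](C)(C)[CH:5]1[C-:9]=[NH2+:2]`.
B: Read the atoms to me.
A: C3 carries the two methyl groups and is bonded to the ring oxygen. C5 is the ring carbon next to it, with one hydrogen. C9 hangs outside the ring on C5 and is drawn with a negative charge, doubly bonded to N2, which is drawn with the positive charge.
B: And what moves?
A: C3 migrates. C3-C5 breaks and C3-C9 forms. C9 thereby enters the ring, so the four-membered ring of the drawn reactant becomes a five-membered one. The product is `[H]/N=C1\O[C:3](C)(C)[C:9]([NH2:2])=[CH:5]1`.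
B: The formal charges vanish in that drawing.
A: Yes. C9-N2 drops to a single bond, leaving an amino group on C9. C9-C5 rises to a double bond.
B: Then the questions. How high is the climb to that saddle point? And how much does the number move when the level changes?
A: The convention comes before any energy: the level is B3LYP-D3(BJ)/def2-SVP in the gas phase and the energies are given in electronic energy, unless something else is named; a barrier is counted from the minimum at the reactant end of the path.
B: So what does the geometry's own level give?
A: The optimised structures yield a barrier of 36.4 kcal/mol in electronic energy above the minimum at the reactant end of the path at B3LYP-D3(BJ)/def2-SVP in the gas phase.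
B: The other levels are single points on those same structures?
A: They are, on the saddle point and on the minima alike. Dropping the dispersion term leaves a barrier of 36.5 kcal/mol in electronic energy above the minimum at the reactant end of the path at B3LYP/def2-SVP//B3LYP-D3(BJ)/def2-SVP in the gas phase.
B: Next level, please.
A: Then comes a barrier of 37.1 kcal/mol in electronic energy above the minimum at the reactant end of the path at M06-2X/def2-TZVP//B3LYP-D3(BJ)/def2-SVP in the gas phase.
B: And the remaining one?
A: There the calculation finds a barrier of 38.5 kcal/mol in electronic energy above the minimum at the reactant end of the path at ωB97M-V/def2-TZVP//B3LYP-D3(BJ)/def2-SVP in the gas phase.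
B: Now the reaction energies, in the same order.
A: For the geometry's own level the result is a reaction energy of -53.0 kcal/mol in electronic energy between the minima at the two ends of the path at B3LYP-D3(BJ)/def2-SVP in the gas phase. With the dispersion term left out one obtains a reaction energy of -52.5 kcal/mol in electronic energy between the minima at the two ends of the path at B3LYP/def2-SVP//B3LYP-D3(BJ)/def2-SVP in the gas phase.
B: And the two others?
A: One has a reaction energy of -52.5 kcal/mol in electronic energy between the minima at the two ends of the path at M06-2X/def2-TZVP//B3LYP-D3(BJ)/def2-SVP in the gas phase. The other has a reaction energy of -49.5 kcal/mol in electronic energy between the minima at the two ends of the path at ωB97M-V/def2-TZVP//B3LYP-D3(BJ)/def2-SVP in the gas phase.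
B: Back to the barrier. What are the shifts against the level of the geometry?
A: As for the dispersion term, at B3LYP-D3(BJ)/def2-SVP, in electronic energy, the D3(BJ) dispersion term moves the barrier, counted from the minimum at the reactant end of the path, by 0.1 kcal/mol, which counts as about the same.
B: Go on.
A: Set against B3LYP-D3(BJ)/def2-SVP, M06-2X/def2-TZVP//B3LYP-D3(BJ)/def2-SVP moves the barrier, counted from the minimum at the reactant end of the path, by 0.7 kcal/mol, which counts as about the same, both in electronic energy in the gas phase.
B: And the remaining level?
A: Set against B3LYP-D3(BJ)/def2-SVP, ωB97M-V/def2-TZVP//B3LYP-D3(BJ)/def2-SVP raises the barrier, counted from the minimum at the reactant end of the path, by 2.1 kcal/mol, both in electronic energy in the gas phase.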